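`C/[CH:8]=[CH:7]\[CH:2]=[CH2:1].O=C[CH:9]=[CH2:5]`

C1-C2 drops to a single bond, C7-C8 drops to a single bond, C5-C9 drops to a single bond and C2-C7 rises to a double bond: these four changes belong to every route from the diene `C/[CH:8]=[CH:7]\[CH:2]=[CH2:1]` and its partner `O=C[CH:9]=[CH2:5]`. What has to be settled is which two new bonds form. C1 and C8 are the ends of the diene, and C8 bears the methyl group. C5 and C9 are the alkene carbons of the partner, and C9 bears the aldehyde group. Two pairings can be drawn. In the meta pairing, C1-C9 forms and C8-C5 forms: `C/[CH:8]=[CH:7]\[CH:2]=[CH2:1].O=C[CH:9]=[CH2:5]>>C[C@H:8]1[CH:7]=[CH:2][CH2:1][C@@H:9](C=O)[CH2:5]1`. In the ortho pairing, C1-C5 forms and C8-C9 forms: `C/[CH:8]=[CH:7]\[CH:2]=[CH2:1].O=C[CH:9]=[CH2:5]>>C[C@H:8]1[CH:7]=[CH:2][CH2:1][CH2:5][C@@H:9]1C=O`.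

Each pairing goes by two names, endo and exo, and that makes four paths. The exo meta path leads to `C[C@H]1C=CC[C@@H](C=O)C1`, the endo meta path to `C[C@@H]1C=CC[C@@H](C=O)C1`, the endo ortho path to `C[C@H]1C=CCC[C@@H]1C=O` and the exo ortho path to `C[C@H]1C=CCC[C@H]1C=O`. On all four, the reacting atoms form a ring of six atoms at the transition state, with the diene s-cis. The drawings leave several things open. Where do the forming bonds stand at each transition state? How high is each barrier? Do the barriers separate the paths at all?

Distances come to hand at once. In the meta pairing, the optimised structure has lengths of 2.48 Å for C1-C9 and 2.09 Å for C8-C5 at the transition state of the exo meta path. Beside these stand lengths of 2.55 Å for C1-C9 and 2.06 Å for C8-C5 at the transition state of the endo meta path. Turning to the ortho pairing, the computed geometry has lengths of 2.05 Å for C1-C5 and 2.57 Å for C8-C9 at the transition state of the endo ortho path. Its exo counterpart comes to lengths of 2.00 Å for C1-C5 and 2.74 Å for C8-C9 at the transition state of the exo ortho path.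

Distances alone leave the electronic change unmeasured, and for that one convention is needed. Bond orders are Wiberg bond orders in the IAO basis, at B3LYP-D3(BJ)/def2-SVP. How far have the forming bonds come? On average the two forming bonds stand at 35% of their change in bond order at the transition state of the exo meta path, and on average the two forming bonds stand at 35% of their change in bond order at the transition state of the endo meta path. And in the ortho pairing? On average the two forming bonds stand at 35% of their change in bond order at the transition state of the endo ortho path, and on average the two forming bonds stand at 35% of their change in bond order at the transition state of the exo ortho path.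

Now the question of height. What follows is electronic energy at ωB97M-V/def2-TZVP on geometries from B3LYP-D3(BJ)/def2-SVP in the gas phase wherever nothing else is named, with each barrier counted from the separated molecules. Starting with the meta pairing, the calculation gives a 22.3 kcal/mol barrier in electronic energy above the separated molecules at ωB97M-V/def2-TZVP//B3LYP-D3(BJ)/def2-SVP in the gas phase on the exo meta path. Beside it stands a 21.6 kcal/mol barrier in electronic energy above the separated molecules at ωB97M-V/def2-TZVP//B3LYP-D3(BJ)/def2-SVP in the gas phase on the endo meta path. The ortho pairing brings a 22.3 kcal/mol barrier in electronic energy above the separated molecules at ωB97M-V/def2-TZVP//B3LYP-D3(BJ)/def2-SVP in the gas phase on the endo ortho path. Next to that comes a 22.9 kcal/mol barrier in electronic energy above the separated molecules at ωB97M-V/def2-TZVP//B3LYP-D3(BJ)/def2-SVP in the gas phase on the exo ortho path.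

Can these four values be told apart? The two endo paths come up for inspection here: the barrier in electronic energy above the separated molecules at ωB97M-V/def2-TZVP//B3LYP-D3(BJ)/def2-SVP in the gas phase of the endo ortho path and that of the endo meta path lie 0.7 kcal/mol apart, which counts as about the same. Setting the endo meta path beside the exo ortho path, going from the endo meta path to the exo ortho path raises the barrier in electronic energy above the separated molecules at ωB97M-V/def2-TZVP//B3LYP-D3(BJ)/def2-SVP in the gas phase by 1.3 kcal/mol, from 21.6 kcal/mol to 22.9 kcal/mol. The whole series spans a range of 1.3 kcal/mol between the lowest and the highest value of the barrier in electronic energy above the separated molecules at ωB97M-V/def2-TZVP//B3LYP-D3(BJ)/def2-SVP in the gas phase in the series. The endo meta path and the endo ortho path lie too close to name a winner.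

What, then, sets the transition states apart? The sceptic's next question concerns the two forming bonds on each path: which of them has come further? At the transition state of the exo meta path, C8-C5 is further along than C1-C9, and at the transition state of the endo meta path, C8-C5 is further along than C1-C9. In the ortho pairing, C1-C5 is further along than C8-C9 at the transition state of the endo ortho path, and at the transition state of the exo ortho path, C8-C9 is less advanced than C1-C5. Where on the way do these saddle points stand? The transition state is early in all four paths. How evenly do the two bonds form on each path? The calculation supplies one number per path, in rising order of the synchronicity at the transition state: the exo ortho path, 0.58; the endo ortho path, 0.64, and the endo meta path, 0.67, about the same; the exo meta path, 0.74.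

One thing remains to be known: what lies beyond each saddle point, once the products have relaxed? The exo meta product brings a reaction energy on the exo meta path of -45.2 kcal/mol in electronic energy between the separate, relaxed molecules of the two sides at ωB97M-V/def2-TZVP//B3LYP-D3(BJ)/def2-SVP in the gas phase. For the endo meta product there is a reaction energy on the endo meta path of -45.0 kcal/mol in electronic energy between the separate, relaxed molecules of the two sides at ωB97M-V/def2-TZVP//B3LYP-D3(BJ)/def2-SVP in the gas phase. The ortho pairing comes to a reaction energy on the endo ortho path of -44.6 kcal/mol in electronic energy between the separate, relaxed molecules of the two sides at ωB97M-V/def2-TZVP//B3LYP-D3(BJ)/def2-SVP in the gas phase, and its exo counterpart has a reaction energy on the exo ortho path of -44.1 kcal/mol in electronic energy between the separate, relaxed molecules of the two sides at ωB97M-V/def2-TZVP//B3LYP-D3(BJ)/def2-SVP in the gas phase.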